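The bonds to make and to break are read from the two sides of this step: `COC(=O)[c:9]1[n:7][n:2][cH:10][n:8][n:3]1.FC(F)(F)[C:11]#[CH:4]>>COC(=O)[C@:9]12[N:7]=[N:2][C@H:10]([N:8]=[N:3]1)[CH:4]=[C:11]2C(F)(F)F`. As drawn, from left to right, this step is a Diels-Alder reaction of an azine with an alkyne. Two bonds form, C9-C11 and C10-C4. No pair of atoms bonded on the left stands unbonded on the right.

The azine on the left is a six-membered ring of four nitrogen atoms and two carbon atoms. Its atoms run C9, N7, N2, C10, N8, N3, and the two carbon atoms stand opposite each other, with the nitrogen atoms in the adjacent pairs N7, N2 and N8, N3. C9 carries a methyl ester group, attached through the carbonyl carbon, and C10 carries a hydrogen. The alkyne is a terminal one: C11 carries a trifluoromethyl group and C4 carries a hydrogen.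

The new bonds join the ester-bearing C9 to the trifluoromethyl-bearing C11, and the hydrogen-bearing C10 to the hydrogen-bearing C4. The product is one bicyclic molecule with C9 and C10 as its bridgeheads, linked by three bridges of two atoms each. C9 has four neighbours on the right: N7, N3, C11 and the ester carbon. C10 has N2, N8, C4 and its hydrogen. C9-N3, C9-N7, N2-C10 and N8-C10 each drop to a single bond. N7-N2 and N3-N8 each rise to a double bond. C11-C4, triple on the left, is drawn double on the right.

Both levels are run on one set of geometries, from B3LYP-D3(BJ)/def2-SVP; a reaction energy is the difference between the separate, relaxed molecules of the two sides; electronic energies in the gas phase are used throughout. From M06-2X/def2-TZVP to ωB97M-V/def2-TZVP this step's reaction energy goes from -43.0 kcal/mol to -45.7 kcal/mol; that is a shift of -2.7 kcal/mol. Over 182 counted steps of this class, the same change of level shifts the reaction energy by -3.1 kcal/mol in the median, by -4.0 kcal/mol to -2.2 kcal/mol in eight of ten; this step, one of those counted, lies inside that span. With a further step of this class in hand, take 3.1 kcal/mol off the value at M06-2X/def2-TZVP, and the result estimates that step's reaction energy at ωB97M-V/def2-TZVP, usually to within 0.9 kcal/mol, that span's farthest reach from its median; the margin is on the shift between the two levels alone, not on how accurate either level is. Worked on this step, -43.0 kcal/mol less 3.1 kcal/mol makes -46.1 kcal/mol, against -45.7 kcal/mol at ωB97M-V/def2-TZVP; the two values lie 0.4 kcal/mol apart, inside the margin; if the 3.1 kcal/mol is left out, the gap comes to 2.7 kcal/mol.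

How often such an estimate holds was counted on some computed cases of the class; for further cases it may hold less often.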